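`FC(F)(F)c1ccc([N:2]=[N+:8]=[N-:3])cc1.c1cc([C:6]#[CH:5])ccn1>>FC(F)(F)c1ccc(-[n:2]2[n:8][n:3][c:6](-c3ccncc3)[cH:5]2)cc1`

`C[Si](C)(C)[N:2]=[N+:8]=[N-:3].c1cc([C:6]#[CH:5])ccn1>>C[Si](C)(C)[n:2]1[n:8][n:3][c:6](-c2ccncc2)[cH:5]1`

One class holds both reactions shown: taken from left to right as drawn, either one is a 1,3-dipolar cycloaddition of an azide to an alkyne.

Same in both reactions: the left-hand alkyne, whose triple bond runs between C5, which carries the terminal hydrogen, and C6, which carries a pyridine ring through the ring carbon para to the ring nitrogen. Its partner on the left is an organic azide, a chain N2, N8, N3 drawn with a positive formal charge on N8 and a negative one on N3. The right-hand side of each reaction is one neutral molecule, a triazole: a five-membered ring of N2, N8, N3, C6 and C5 in that order, with C5 bonded to N2. Two bonds form, N2-C5 and N3-C6, joining the end atoms of the azide chain to the two alkyne carbons. No bond is drawn as broken. N2-N8 and N8-N3, double on the left, are ring bonds on the right; C5-C6, triple on the left, is a ring bond too; the formal charges on N8 and N3 are gone.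

The group on N2 is the one difference. In the 4-(trifluoromethyl)phenyl member it is a benzene ring bonded to N2 through one ring carbon, with the trifluoromethyl group on the para carbon of that ring. In the trimethylsilyl member it is a silicon atom bearing three methyl groups, bonded directly to N2. On both sides of each reaction the group stands on N2, so it sits on an atom whose bonds change: on the right, N2 is the ring atom that holds N2-C5.

The same structures, those optimised at B3LYP-D3(BJ)/def2-SVP, are used at both levels; either member's reaction energy is a difference between the separate, relaxed molecules of the two sides: right-hand side less left-hand side; lower means more negative or less positive, and a lower member is named only where the two differ by more than 1.0 kcal/mol; the reaction energies compared are electronic ones, for the gas phase.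

For the reaction energy at B3LYP/def2-SVP the calculation returns -65.7 kcal/mol for the 4-(trifluoromethyl)phenyl member and -62.7 kcal/mol for the trimethylsilyl member; the difference comes to 3.0 kcal/mol, and the lower value belongs to the 4-(trifluoromethyl)phenyl member.

At B3LYP-D3(BJ)/def2-SVP, -71.8 kcal/mol is computed as the reaction energy of the 4-(trifluoromethyl)phenyl member, -69.3 kcal/mol as that of the trimethylsilyl member; the 4-(trifluoromethyl)phenyl member's reaction energy is the lower of the two, by 2.5 kcal/mol.

The difference, the trimethylsilyl member's reaction energy less the 4-(trifluoromethyl)phenyl member's, is what a formal exchange would cost or give: the trimethylsilyl member's reaction forwards together with the 4-(trifluoromethyl)phenyl member's backwards.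

On going from B3LYP/def2-SVP to B3LYP-D3(BJ)/def2-SVP the reaction energy of the 4-(trifluoromethyl)phenyl member shifts by -6.1 kcal/mol, the one of the trimethylsilyl member by -6.6 kcal/mol; the difference was +3.0 kcal/mol and becomes +2.5 kcal/mol: a change of 0.5 kcal/mol.

Within the class (697 counted pairs from 504 reactions), signs aside, the median is 6.4 kcal/mol for a reaction energy's shift and 0.5 kcal/mol for a difference's change, and 1.0 kcal/mol bounds the change in eight pairs out of ten; of 446 pairs with a lower member at B3LYP/def2-SVP, that member is still the lower at B3LYP-D3(BJ)/def2-SVP in 388, the other one in 4, and the call is too close in 54; the pairs counted for the class include this pair.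

Looking ahead to the next pair of this class, the difference at B3LYP/def2-SVP is kept as the estimate at B3LYP-D3(BJ)/def2-SVP, with 1.0 kcal/mol either way covering eight cases out of ten; of the 446 ranked pairs the ranking survives in 388; one reaction energy alone shifts by 6.4 kcal/mol in the median, at least double the 0.5 kcal/mol of a difference; the accuracy of either level is not what these counts test.

Held against that rule, this pair's difference changes by 0.5 kcal/mol, within the rule's 1.0 kcal/mol; the ranking is the same both times: the 4-(trifluoromethyl)phenyl member lies lower at B3LYP/def2-SVP and at B3LYP-D3(BJ)/def2-SVP.

How often such an estimate holds was counted on some computed cases of the class; for further cases it may hold less often.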